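`CO/[CH:5]=[CH:9]\[CH:7]=[CH2:8].N#C[C:4]#[CH:3]`

Let us start with the one thing we changed: the group on C5. We write the methoxy diene as `CO/[CH:5]=[CH:9]\[CH:7]=[CH2:8]` and the chloro diene as `Cl/[CH:5]=[CH:9]\[CH:7]=[CH2:8]`, and everything else on the board stays as it is. Each of them meets the same partner, `N#C[C:4]#[CH:3]`, with its cyano group on C4. Here is the methoxy reaction in full: `CO/[CH:5]=[CH:9]\[CH:7]=[CH2:8].N#C[C:4]#[CH:3]>>CO[C@@H:5]1[CH:9]=[CH:7][CH2:8][C:4](C#N)=[CH:3]1`. Two bonds form, C8-C4 and C5-C3, and they close a ring of six atoms. In the drawing, C7-C9 rises to a double bond, C8-C7 and C9-C5 drop to single bonds, and the triple bond C4-C3 ends as a double bond. Now look at where our group stands. C5 gains a bond, and the group is attached directly to that atom, right at a reacting centre.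

That leaves us with three questions for the board. What does the swap do to the barrier? What do the new bonds look like at each transition state? And where does each step end?

We need our conventions before any energy: here the level is ωB97M-V/def2-TZVP//B3LYP-D3(BJ)/def2-SVP in the gas phase, energies are told in electronic energy and a barrier is measured from the separated molecules, save where something else is named. On the barrier, the calculation tells us that going from the methoxy member to the chloro member raises the barrier in electronic energy above the separated molecules at ωB97M-V/def2-TZVP//B3LYP-D3(BJ)/def2-SVP in the gas phase by 4.2 kcal/mol, from 22.1 kcal/mol to 26.3 kcal/mol.

Let us now go to the two transition states, and we fix a second convention: the bond orders are of Wiberg's kind, in the IAO basis, at B3LYP-D3(BJ)/def2-SVP. C5-C3 is the new bond at the carbon that carries the group, and we ask about it now. Then we take C8-C4, at the methylene end of the diene. How far has each come in the methoxy member, and how far in the chloro member? The two members are about the same in the mean share of their change in bond order that the two forming bonds have made, the share of its change in bond order that C8-C4 has made and the share of its change in bond order that C5-C3 has made, all at the transition state. As for the position on the path, the transition state is early in both members.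

Next we ask how evenly the two new bonds change. In the computed structures, the synchronicity at the transition state of the methoxy member, 0.84, is larger than that at the transition state of the chloro member, 0.76.

We turn to the product side of the reaction: the reaction energy in electronic energy between the separate, relaxed molecules of the two sides at ωB97M-V/def2-TZVP//B3LYP-D3(BJ)/def2-SVP in the gas phase for the methoxy member, -63.2 kcal/mol, is higher than that for the chloro member, -66.9 kcal/mol.

Finally we read the barriers at the level of the geometries: the barrier in electronic energy above the separated molecules at B3LYP-D3(BJ)/def2-SVP in the gas phase for the methoxy member, 16.2 kcal/mol, is lower than that for the chloro member, 19.9 kcal/mol.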